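When people quote "the barrier" of this step, which number do they mean, and how can there be several?

Good question, and we start with the bonds that have to change in `C/[CH:5]=[CH:6]/[CH2:7][SiH2:2]c1ccc(C(F)(F)F)cc1>>C[C@H:5]([CH:6]=[CH2:7])[SiH2:2]c1ccc(C(F)(F)F)cc1`: Si2-C5 forms and Si2-C7 breaks. C7-C6 rises to a double bond, and C6-C5 drops to a single bond. Silicon keeps its two hydrogens and its benzene ring, which carries the trifluoromethyl group opposite silicon on both sides of the arrow. C5 keeps its methyl group, takes on silicon as well, and is a stereocentre in the product. C7 ends as the methylene end of a vinyl group. The step drawn here, read from left to right, is a 1,3-silyl shift of an allylsilane.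

Now the open questions. How high is the saddle point between these two structures? Which kind of energy is meant when somebody gives that height? How far does the number move from one kind to the next? And where does the count begin? Let us take them in turn.

To talk about height at all we need a convention: what follows is electronic energy at ωB97M-V/def2-TZVP on geometries from B3LYP-D3(BJ)/def2-SVP in the gas phase wherever nothing else is named, with each barrier counted from the reactant at its lowest located minimum. In that convention the step has a 46.0 kcal/mol barrier in electronic energy above the reactant at its lowest located minimum at ωB97M-V/def2-TZVP//B3LYP-D3(BJ)/def2-SVP in the gas phase. This bare electronic figure is the one to hold on to as we walk through the other kinds of energy.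

Zero-point energy comes in next, and the calculation arrives at a 45.0 kcal/mol barrier in electronic energy with zero-point energy above the reactant at its lowest located minimum at ωB97M-V/def2-TZVP//B3LYP-D3(BJ)/def2-SVP in the gas phase. Enthalpy is the following kind, and the step then shows a 44.6 kcal/mol barrier in enthalpy above the reactant at its lowest located minimum at ωB97M-V/def2-TZVP//B3LYP-D3(BJ)/def2-SVP in the gas phase. Stated as a shift, going from electronic energy to enthalpy at B3LYP-D3(BJ)/def2-SVP in the gas phase lowers the barrier, counted from the reactant at its lowest located minimum, by 1.4 kcal/mol.

Free energy is the next stop, and with harmonic vibrations the calculation reports a 45.5 kcal/mol barrier in free energy (harmonic, 1 atm) above the reactant at its lowest located minimum at ωB97M-V/def2-TZVP//B3LYP-D3(BJ)/def2-SVP in the gas phase. Stated as a shift, going from electronic energy to free energy (harmonic, 1 atm) at B3LYP-D3(BJ)/def2-SVP in the gas phase moves the barrier, counted from the reactant at its lowest located minimum, by 0.4 kcal/mol, which counts as about the same.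

The treatment of low modes after Grimme gives each vibration an entropy between that of a harmonic oscillator and that of a free rotor, closer to the rotor the softer the vibration, while zero-point energy and enthalpy stay harmonic. With that treatment the step shows a 45.4 kcal/mol barrier in free energy (low modes after Grimme, 1 atm) above the reactant at its lowest located minimum at ωB97M-V/def2-TZVP//B3LYP-D3(BJ)/def2-SVP in the gas phase. As a shift, going from electronic energy to free energy (low modes after Grimme, 1 atm) at B3LYP-D3(BJ)/def2-SVP in the gas phase moves the barrier, counted from the reactant at its lowest located minimum, by 0.6 kcal/mol, which counts as about the same.

The standard state is the last item among the kinds of energy. Taken at the other standard state, the harmonic treatment gives a 45.5 kcal/mol barrier in free energy (harmonic, 1 M) above the reactant at its lowest located minimum at ωB97M-V/def2-TZVP//B3LYP-D3(BJ)/def2-SVP in the gas phase. The Grimme treatment there gives a 45.4 kcal/mol barrier in free energy (low modes after Grimme, 1 M) above the reactant at its lowest located minimum at ωB97M-V/def2-TZVP//B3LYP-D3(BJ)/def2-SVP in the gas phase.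

That brings us to the starting point of the count. The drawing holds one molecule on each side, so the question concerns that one molecule alone. Every barrier so far counts from the reactant at its lowest located minimum. The minimum at the reactant end of the path is a starting point of its own, and from there the step has a 45.6 kcal/mol barrier in electronic energy above the minimum at the reactant end of the path at ωB97M-V/def2-TZVP//B3LYP-D3(BJ)/def2-SVP in the gas phase.

That leaves where the step leads, from one end of the path to the other. One result is a reaction energy in electronic energy between the minima at the two ends of the path at B3LYP-D3(BJ)/def2-SVP in the gas phase that comes to 3.4 kcal/mol. The other is a reaction energy in electronic energy between the minima at the two ends of the path at ωB97M-V/def2-TZVP//B3LYP-D3(BJ)/def2-SVP in the gas phase that comes to 3.0 kcal/mol.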